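`Fc1cccc(/[CH:5]=[CH:4]/[CH2:3][O:1][CH:7]=[CH2:8])c1`

C8-C5 has to form and O1-C3 has to break; in the same step C7-O1 and C3-C4 each rise to a double bond, while C8-C7 and C4-C5 each drop to a single bond. The whole change is written `Fc1cccc(/[CH:5]=[CH:4]/[CH2:3][O:1][CH:7]=[CH2:8])c1>>Fc1cccc([C@H:5]([CH2:8][CH:7]=[O:1])[CH:4]=[CH2:3])c1`. The reactant, `[CH2:8]=[CH:7][O:1][CH2:3]/[CH:4]=[CH:5]/c1cccc(F)c1`, is an ether with O1 as its linking atom. On one side O1 carries a vinyl group, made up of C7, which bears one hydrogen, and C8, a terminal methylene carbon. On the other side O1 carries C3, a methylene carbon joined to C4. C4 and C5 are the two carbons of an alkene drawn as the E isomer, and each bears one hydrogen. C5 also carries an aromatic ring, a fluorophenyl group with the fluorine meta to the point of attachment. The reacting atoms are O1, C3, C4, C5, C8 and C7, and at the transition state they form a chair-shaped ring of six atoms. C5 is the only one of them that bears a group other than hydrogen outside this ring.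

The product, `[CH2:3]=[CH:4][C@@H:5]([CH2:8][CH:7]=[O:1])c1cccc(F)c1`, is an open-chain aldehyde with no ether link left. O1 is now the carbonyl oxygen on C7, and C7 keeps its hydrogen. C8 is a methylene carbon between C7 and C5. C4 and C3 make up a vinyl group on C5, with C3 as its terminal methylene carbon. The fluorophenyl group stays on C5, and its ring and fluorine are unchanged as drawn. C5 now bears four different groups: hydrogen, the fluorophenyl group, the vinyl group and the methylene carbon C8. It is drawn as a stereocentre of one configuration.

This reaction's class has a card, which rests on 55 reactions of our own computing; each is, as drawn, a Claisen-type [3,3]-sigmatropic rearrangement of an allyl vinyl or allyl aryl ether, sulfide or amine, and has a path that joins its two ends; all of them are computed here along the path that passes through a chair-shaped saddle point, start from a 6-substituted allyl vinyl ether, and vary in the (E) group on the end carbon of the allyl part. At ωB97M-V/def2-TZVP//B3LYP-D3(BJ)/def2-SVP in the gas phase, all energies are electronic; a barrier counts from the minimum at the reactant end of the path. The card's barriers have a median of 31.7 kcal/mol; eight of ten lie between 31.0 kcal/mol and 32.4 kcal/mol. The card's test on itself: each member is left out in turn and given the median of the others; the mean absolute error is 0.4 kcal/mol, and 100% of the estimates lie within two kcal/mol. For this reaction the estimate, the median of the other members, is 31.7 kcal/mol. The calculation gives a barrier of 31.7 kcal/mol. This barrier lies inside the span in which eight of ten of the card's barriers lie. The estimate came out exactly right, to the tenth; the card's mean error is 0.4 kcal/mol. At the saddle point, for C8-C5 the card's middle eight tenths run from 2.33 Å to 2.39 Å, the card's estimate is 2.37 Å, the calculated length 2.38 Å; for O1-C3 the card's middle eight tenths run from 1.92 Å to 2.02 Å, the card's estimate is 1.97 Å, the calculated length 1.99 Å. The saddle point is central, judged by how far the bond changes have come.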